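Bonds to make and break in `C[C:6]#[N+:2][C-:7](C)C.C[C:4](C)=[N:9]C(F)(F)F>>C[C:6]1=[N:2][C:7](C)(C)[N:9](C(F)(F)F)[C:4]1(C)C`: C6-C4 forms and C7-N9 forms, and no bond is drawn as breaking. C4-N9 drops to a single bond, C6-N2 drops from a triple to a double bond, and the two new bonds close a ring through N2. The partner `C[C:4](C)=[N:9]C(F)(F)F` carries a trifluoromethyl group on N9 and two methyl groups on C4, and it stays the same in both reactions. The other partner is where they differ: `C[C:6]#[N+:2][C-:7](C)C` has a methyl group on C6, and `[CH:6]#[N+:2][C-:7](C)C` has hydrogen there. In both, C7 carries two methyl groups and a formal negative charge, and N2 a formal positive charge. C6 gains a bond in this step, so the change sits right on a reacting atom.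

Open questions. What does a methyl group on C6 do to the barrier? What happens to C6-C4 at the transition state, and to the other new bond, C7-N9?

Convention for these notes: energies are given in electronic energy at ωB97M-V/def2-TZVP//B3LYP-D3(BJ)/def2-SVP in the gas phase and a barrier is counted from the separated molecules, unless something else is named. Now the change itself: from the hydrogen member to the methyl member the barrier in electronic energy above the separated molecules at ωB97M-V/def2-TZVP//B3LYP-D3(BJ)/def2-SVP in the gas phase goes down by 1.6 kcal/mol, from -3.9 kcal/mol to -5.5 kcal/mol.

On to each transition state. The group stands on C6. The next bond to ask about is C6-C4. How long is it in each member? C6-C4 at the transition state of the methyl member, 2.29 Å, is longer than that bond at the transition state of the hydrogen member, 2.17 Å. C7 sits two bonds away from C6, through N2. Then the other new bond: C7-N9 at the transition state of the methyl member, 2.89 Å, is longer than that bond at the transition state of the hydrogen member, 2.83 Å.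

Next, how far the bonds have come, and a note on the measure: bond orders are Wiberg bond orders in the IAO basis, at B3LYP-D3(BJ)/def2-SVP. Which of the two new bonds has come further in each member? C6-C4 is further along than C7-N9 at the transition state of the hydrogen member. At the transition state of the methyl member, C7-N9 is less advanced than C6-C4. And how far have the two got? The two forming bonds have made 20% of their change in bond order on average at the transition state of the hydrogen member, and the two forming bonds have made 15% of their change in bond order on average at the transition state of the methyl member. How evenly do they change? Here the synchronicity at the transition state of the hydrogen member, 0.38, and that at the transition state of the methyl member, 0.37, are about the same. As for the place on the path, the transition state is early in both members.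

Both products, `CC1=NC(C)(C)N(C(F)(F)F)C1(C)C` and `CC1(C)C=NC(C)(C)N1C(F)(F)F`, carry a five-membered ring. Where does each step end? In the calculation, the reaction energy in electronic energy between the separate, relaxed molecules of the two sides at ωB97M-V/def2-TZVP//B3LYP-D3(BJ)/def2-SVP in the gas phase for the methyl member, -70.5 kcal/mol, is lower than that for the hydrogen member, -67.8 kcal/mol. Checking the same pair once more, the barrier in electronic energy above the separated molecules at B3LYP-D3(BJ)/def2-SVP in the gas phase for the hydrogen member, -7.9 kcal/mol, is higher than that for the methyl member, -9.9 kcal/mol.

Does the C7-N9 distance at the transition state go along with the barrier here?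

In this pair the lower barrier in electronic energy above the separated molecules at ωB97M-V/def2-TZVP//B3LYP-D3(BJ)/def2-SVP in the gas phase goes with the longer C7-N9 distance at the transition state.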